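Start at the reactant end of the path, where no bond has yet changed and the two molecules are still those on the left of this scheme: `FC(F)(F)[C:3]#[N+:9][O-:5].CO[C:6]1=[CH:1]CCC1=O>>CO[C@:6]12C(=O)CC[C@H:1]1[C:3](C(F)(F)F)=[N:9][O:5]2`. As drawn, from left to right, this step is a 1,3-dipolar cycloaddition of a nitrile oxide to an alkene.

One partner is the small nitrile oxide `[O-:5][N+:9]#[C:3]C(F)(F)F`. Its atoms run in a line from the trifluoromethyl group through C3 to N9 and on to O5. As drawn, C3 and N9 share a triple bond, N9 carries the formal positive charge and O5 the formal negative one. So the carbon end of this unit bears the trifluoromethyl group, and the oxygen end bears nothing further.

The other partner is the cyclopentenone `CO[C:6]1=[CH:1]CCC1=O`, a ring of five carbons with its carbon-carbon double bond between C6 and C1. The two ends of that double bond are different. C6 bears a methoxy group and is also bonded to the ketone carbon of the ring, so it has an oxygen on it and a carbonyl group next to it. C1 bears a hydrogen and is bonded to a ring methylene group.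

Now the bonds, as the right-hand side of the scheme has them. Two bonds form: C3-C1 joins the carbon of the nitrile oxide to the carbon of the alkene that bears the hydrogen, and O5-C6 joins the oxygen to the carbon that bears the methoxy group. C1-C6 drops to a single bond. C3-N9, a triple bond on the left, is a double bond on the right, and the trifluoromethyl group stays on C3. O5-N9 is drawn as a single bond on both sides, and the formal charges are gone in the product. No bond breaks.

The product `CO[C@@:6]12[O:5][N:9]=[C:3](C(F)(F)F)[C@@H:1]1CCC2=O` has a new ring of five atoms, C3, N9, O5, C6 and C1, fused to the old carbon ring along C1-C6. In it C6 carries the methoxy group, O5, the ketone carbon and C1, while C1 keeps its hydrogen.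

At the saddle point the reacting atoms form a ring of five atoms.

Counted from the complex of the two partners, the energies are electronic, at B3LYP-D3(BJ)/def2-SVP in the gas phase; how far a bond has come is measured by the share made of its change in Wiberg bond order from end to end of the path. 8.2 kcal/mol is the barrier, -39.4 kcal/mol the reaction energy. The saddle point has C3-C1 at 2.22 Å (bond order 0.27) and O5-C6 at 2.75 Å (bond order 0.09). The 1,461 steps of its class, computed alike, have a median of 26% for how far the two forming bonds have come at the saddle point, and eight of ten lie between 21% and 31%; here it is 18% on the mean: this step lies under the lower end of that span. Cut in two at their median reaction energy, -34.6 kcal/mol, these steps part so: the more downhill half has its saddle points at a median of 24%, the other half at 29%: in this class the bonds have come less far at the saddle points of the more downhill steps; this step is of the more downhill half. Three classes, computed alike and ordered by their median reaction energies, each with that median and, behind it, the median of how far the bonds have come at its saddle points: this step's own class, 1,461 steps: -34.6 kcal/mol, 26%; 32 steps of the kind a cycloreversion of a primary ozonide to a carbonyl oxide and a carbonyl compound: -10.1 kcal/mol, 54%; 49 steps of the kind a loss of carbon monoxide from a pyrrole-2,3-dione to an imidoylketene: +39.7 kcal/mol, 75%. Within 5 points of the median of this step's class: there lie eight of ten or more of its steps, and so much a next step of the class has to allow for; less far the more downhill that next step is. For steps of this kind the more reliable ωB97M-V/def2-TZVP puts the reaction energy about 10 kcal/mol lower than B3LYP-D3(BJ)/def2-SVP does, which would make it about -49 kcal/mol for this step. ωB97M-V/def2-TZVP also gives this step a barrier of 12.2 kcal/mol, though it may overshoot there. At ωB97M-V/def2-TZVP the median reaction energy for this step's class would be about -45 kcal/mol in place of -34.6 kcal/mol. At ωB97M-V/def2-TZVP the median reaction energy for the loss of carbon monoxide from a pyrrole-2,3-dione to an imidoylketene would be about +31 kcal/mol in place of +39.7 kcal/mol.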